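The groups on the reacting atoms can be read straight off the drawing: `C[C:6](=[O:2])[N:1](C)[SiH2:4]c1ccccc1>>C/[C:6]([O:2][SiH2:4]c1ccccc1)=[N:1]\C`. As drawn, from left to right, this step is a 1,3-shift of a silyl group from nitrogen to oxygen. On the left stands the amide `C[C:6](=[O:2])[N:1](C)[SiH2:4]c1ccccc1`. Its carbonyl carbon C6 carries a methyl group, and it is joined to N1 by a single bond and to O2 by a double bond. N1 has three neighbours: C6, a methyl group of its own and the silicon Si4. There is no hydrogen on this nitrogen. Si4 bears two hydrogens and a phenyl ring, and its fourth bond is the one to N1. O2 is attached to C6 alone. Si4 and O2 share no bond on the left, and the atoms that link them are N1 and C6. The phenyl ring carries no group besides silicon. N1 and O2 both stand on C6, so the atom that silicon leaves and the atom that receives it are neighbours of one and the same carbon.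

Four bonds change. The Si4-O2 bond forms, and the Si4-N1 bond breaks. N1-C6 rises to a double bond, and C6-O2 drops to a single bond. Silicon takes its two hydrogens and its phenyl ring with it, and each methyl group stays on its own atom. The molecule on the right, `C/[N:1]=[C:6](\C)[O:2][SiH2:4]c1ccccc1`, has a new silicon-oxygen single bond and a new carbon-nitrogen double bond: O2 now bears C6 and Si4, and N1 bears C6 and its methyl group.

Barriers from the reactant at its lowest located minimum, in electronic energy, in the gas phase, on geometries optimised at B3LYP-D3(BJ)/def2-SVP. 13.2 kcal/mol at M06-2X/def2-TZVP, 12.0 kcal/mol at ωB97M-V/def2-TZVP: this step's barrier moves by -1.2 kcal/mol between the two. Its class, 92 steps computed alike, has a median of -1.3 kcal/mol for that change, with eight of ten from -1.7 kcal/mol to -0.8 kcal/mol: this step lies inside that span. What to allow for on a next step of this class computed alike: 0.5 kcal/mol around the barrier at M06-2X/def2-TZVP with the class's median added, as in eight of ten or more of these steps. On this step itself 13.2 kcal/mol with the median added gives 11.9 kcal/mol, 0.1 kcal/mol from the 12.0 kcal/mol at ωB97M-V/def2-TZVP: within that allowance; with nothing added the two barriers lie 1.2 kcal/mol apart; this step is itself among the 92 steps counted.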